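Which bonds have to be made and broken in `C[C:7](C)=[S+:9][O-:5].CCOC(=O)[C:3]#[CH:2]>>CCOC(=O)[C:3]1=[CH:2][O:5][S:9][C:7]1(C)C`, and what stands on each side of the arrow?

As drawn, from left to right, this step is a 1,3-dipolar cycloaddition of a sulfine (a thiocarbonyl oxide) to an alkyne.

Two bonds have to be made, C7-C3 and O5-C2, and no atom leaves its partner. C7-S9 drops to a single bond. C3-C2 drops from the triple bond of the alkyne to a double bond. On the left stands the sulfine: C7 carries two methyl groups and a double bond to S9, and S9 carries O5, with a formal positive charge on S9 and a formal negative charge on O5. Its partner is ethyl propiolate, a terminal alkyne: C2 bears the hydrogen of the triple bond, and C3 bears the ethyl ester group through its carbonyl carbon. On the right stands one neutral molecule, with both formal charges gone. Its five-membered ring holds three carbons, one sulfur and one oxygen. The ester group sits on one carbon of the ring's double bond, and the oxygen of the ring sits on the other, next to the sulfur.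

All energies are electronic energies in the gas phase; one set of geometries, optimised at B3LYP-D3(BJ)/def2-SVP, serves both levels; reaction energies are differences between the separate, relaxed molecules of the two sides. From B3LYP/def2-SVP to B3LYP-D3(BJ)/def2-SVP this step's reaction energy goes from -62.0 kcal/mol to -70.0 kcal/mol, a shift of -8.0 kcal/mol. Within the class, over 679 counted steps, the median shift is -8.7 kcal/mol, with eight of ten between -10.6 kcal/mol and -6.5 kcal/mol; this step is among those counted and lies inside that span. As to a further step of the class, take 8.7 kcal/mol off the value at B3LYP/def2-SVP, and the result estimates that step's reaction energy at B3LYP-D3(BJ)/def2-SVP, allowing 2.2 kcal/mol, that span's farthest reach from its median; the margin is on the shift between the two levels alone, not on how accurate either level is. Applied to this step, the rule turns -62.0 kcal/mol into -70.7 kcal/mol (less 8.7 kcal/mol), where B3LYP-D3(BJ)/def2-SVP gives -70.0 kcal/mol, a gap of 0.7 kcal/mol, inside the margin. Oxidised sulfur needs a larger basis than def2-SVP. For steps of this kind the more reliable ωB97M-V/def2-TZVP puts the reaction energy about 12 kcal/mol higher than B3LYP-D3(BJ)/def2-SVP does, which would make it about -58 kcal/mol for this step.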